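`[CH2:1]=[O+:9][O-:8].C[C:2](c1ccccc1)=[CH2:7]`

Note to self: drawing first, numbers later. As drawn, a methyl group and a phenyl ring sit on C2, while C1 and C7 carry two hydrogens each: `[CH2:1]=[O+:9][O-:8].C[C:2](c1ccccc1)=[CH2:7]>>C[C@:2]1(c2ccccc2)[CH2:1][O:9][O:8][CH2:7]1`. The step drawn here, read from left to right, is a 1,3-dipolar cycloaddition of a carbonyl oxide to an alkene.

The left side has two molecules. The carbonyl oxide is a chain of three heavy atoms: C1 is double-bonded to O9, which has a formal plus charge, and O9 is singly bonded to O8, which has a formal minus charge. The alkene has its double bond between C2 and C7, and C7 is its methylene end.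

The right side has one molecule, a neutral cyclic peroxide: a five-membered ring of three carbons and two neighbouring oxygens. Two bonds form. C1-C2 joins the carbon of the carbonyl oxide to the substituted alkene carbon, and O8-C7 joins the terminal oxygen to the methylene end. Nothing breaks outright: C1-O9 drops to a single bond, and C2-C7 drops to a single bond. The formal charges on O9 and O8 are gone on the product side. C2 ends up with four carbon neighbours and no hydrogen: the methyl carbon, the attached carbon of the phenyl ring, C1 and C7.

Both levels are run on one set of geometries, from B3LYP-D3(BJ)/def2-SVP; by reaction energy is meant the difference between the separate, relaxed molecules of the two sides; the comparison is of electronic energies in the gas phase. This step's reaction energy reads -63.3 kcal/mol at B3LYP-D3(BJ)/def2-SVP and -67.5 kcal/mol at ωB97M-V/def2-TZVP; that is a shift of -4.2 kcal/mol. Over 241 counted steps of this class, the shift has a median of -4.2 kcal/mol, eight of ten from -5.1 kcal/mol to -3.0 kcal/mol; this step, one of those counted, lies inside that span. For a further step in this class, its reaction energy at B3LYP-D3(BJ)/def2-SVP less 4.2 kcal/mol stands for the one at ωB97M-V/def2-TZVP, usually to within 1.2 kcal/mol, as far as that span reaches from the median; the margin is on the shift between the two levels alone, not on how accurate either level is. Worked on this step, -63.3 kcal/mol less 4.2 kcal/mol makes -67.5 kcal/mol: the value at ωB97M-V/def2-TZVP, to the tenth.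

How often such an estimate holds was counted on some computed cases of the class; for further cases it may hold less often.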